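Take this step as drawn, and keep an eye on the groups at the reacting atoms: `[H]/[N:6]=[C:2](\N)[CH:5](N)[C:3]#N>>N#[C:3][NH:6]/[C:2](N)=[CH:5]\N`. Sorted by what happens to the bonds, this step stands with steps that start from one molecule, from a public data set, recomputed at one level, in which likewise a carbon-nitrogen bond forms, a carbon-carbon bond breaks, a carbon-carbon single bond becomes a double bond and a carbon-nitrogen double bond becomes a single bond. Of a structure only the changing bonds, and which of them have an atom in common, decide on membership; 10 non-hydrogen atoms is the largest member's size.

Now read the reactant. What sits on the reacting atoms? C2 carries an amino group and a double bond to N6, and N6 bears one hydrogen. Next to C2 stands C5, a carbon with one hydrogen and a second amino group. C5 also holds C3, the carbon of the cyano group. Which atoms take part, then? N6, C2, C5 and C3, and at the saddle point they form a ring of four atoms. Where does the cyano group stand in the product? On N6: N6-C3 forms, so N6 now links C2 to the cyano group and still bears its hydrogen. C5-C3 breaks, and C5 now bears its hydrogen, its amino group and C2. C5-C2 rises to a double bond, so the product has a carbon-carbon double bond between two carbons that each bear an amino group. C2-N6 drops to a single bond.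

The two barriers are taken from the minimum at the reactant end of the path; one level serves throughout, B3LYP-D3(BJ)/def2-SVP in the gas phase, for geometries and harmonic frequencies too; in this class one molecule passes through the saddle point. At absolute zero the vibrations still hold energy, the zero-point energy; its change up to the saddle point corrects the electronic barrier. This step's barrier: 67.3 kcal/mol in electronic energy, 65.3 kcal/mol with zero-point energy; the correction is -2.0 kcal/mol. Over 281 counted steps of the class: a median correction of -2.1 kcal/mol, -3.2 kcal/mol to -1.4 kcal/mol for four in five; this step's correction lies inside that range. For a further step of the class: its electronic barrier less 2.1 kcal/mol, margin 1.1 kcal/mol: enough in at least four of five counted steps. 67.3 kcal/mol less 2.1 kcal/mol leaves 65.2 kcal/mol; computed: 65.3 kcal/mol; the gap, 0.1 kcal/mol, lies inside the margin.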